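Look at what sits around sulfur in this reaction, and keep the labels in view: `C[C@:8]1(C2CCC2)[CH:9]=[CH:7][CH2:1][S:6]1(=O)=O>>C/[C:8](C1CCC1)=[CH:9]\[CH:7]=[CH2:1].O=[S:6]=O`. The step drawn here, read from left to right, is a cheletropic loss of sulfur dioxide from a 3-sulfolene to a diene. What does the reactant hold? It is a five-membered ring of S6, C8, C9, C7 and C1, and S6 carries two oxygens. What are the two carbons on sulfur? C8 bears a methyl group and a cyclobutyl group, while C1 is a methylene carbon with two hydrogens. C9 and C7 each carry one hydrogen and share the ring's double bond. Which bonds to sulfur are lost? C8-S6 breaks and C1-S6 breaks, in the same step as drawn, and S6 leaves with its two oxygens as sulfur dioxide. And what happens in the carbon chain that remains? C9-C7 drops to a single bond, while C8-C9 rises to a double bond and C7-C1 rises to a double bond. You can also see that the drawing marks C8 as a stereocentre in the reactant and gives the C8-C9 double bond a defined geometry in the diene. No structure was relaxed in a solvent model: each such model acts on the gas-phase geometries as they are; barriers are heights above the reactant at its lowest located minimum; all barriers rest on electronic energies from B3LYP-D3(BJ)/def2-SVP. This step has a barrier of 20.5 kcal/mol in the gas phase and one of 21.2 kcal/mol in a conductor-like polarizable continuum model of toluene, and the shift is +0.7 kcal/mol. Taking the 494 counted steps of the class together, the median of the shifts is +0.7 kcal/mol, and +0.1 kcal/mol to +1.2 kcal/mol is the span of eight in ten; this step belongs to those counted and lies within that span. For a further step that belongs to this class, add 0.7 kcal/mol to the value in the gas phase, and the result estimates that step's barrier in the conductor-like model of toluene; the margin that goes with the estimate is 0.6 kcal/mol (so far does the span reach from its median); that margin is on the change of medium alone; more than half of the median shift is margin here (0.6 kcal/mol of 0.7 kcal/mol): the direction carries to a further step, the size much less so. Put to this step, the rule gives 20.5 kcal/mol plus 0.7 kcal/mol, or 21.2 kcal/mol: to the tenth the barrier computed in the conductor-like model of toluene; had nothing been added, 0.7 kcal/mol would lie between the two. With the geometries unchanged, a better level, ωB97M-V/def2-TZVP, gives this step a gas-phase barrier of 35.3 kcal/mol.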